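Start with the groups around the reacting atoms in `COC[C-:3]([N+:2](C)=[CH2:4])[CH:7]=[C:8](C)[CH3:6]>>COC/[C:3]([N:2](C)[CH3:4])=[CH:7]/[C:8](C)=[CH2:6]`. As drawn, from left to right, this step is a [1,6] shift of hydrogen from a methyl group, cis to the dipole on the far carbon of the vinyl group, to the methylene end of a vinyl azomethine ylide, giving an N-methyl-1-aminodiene. In the reactant, C3 carries the formal negative charge and bears a methoxymethyl group, N2 and C7. N2 carries the formal positive charge, a methyl group and a double bond to C4, a methylene carbon with two hydrogens. C7 bears one hydrogen and is double-bonded to C8. C8 bears a methyl group and C6, a second methyl carbon, and H6 is one of the three hydrogens on C6. In this step H6-C6 breaks and H6-C4 forms. Along the chain, C8-C7 drops to a single bond, C6-C8 rises to a double bond and C7-C3 rises to a double bond, while N2-C4 drops to a single bond. The product is uncharged: C4 is now a methyl group on N2, and C6 is a methylene end on C8. Electronic energies in the gas phase, barriers from the reactant at its lowest located minimum; both levels on geometries from B3LYP-D3(BJ)/def2-SVP. This step's barrier reads 6.5 kcal/mol at B3LYP-D3(BJ)/def2-SVP and 8.7 kcal/mol at B3LYP-D3(BJ)/def2-TZVP, a move by +2.2 kcal/mol. The moves of 127 steps computed alike in its class have the median +2.2 kcal/mol; between +1.8 kcal/mol and +2.5 kcal/mol fall eight of ten moves: this step lies inside that span. The class's median added to the barrier at B3LYP-D3(BJ)/def2-SVP estimates the barrier at B3LYP-D3(BJ)/def2-TZVP for a next step computed alike, 0.4 kcal/mol being the allowance: it held in eight of ten or more of these steps. With no median added, this step's two barriers, 6.5 kcal/mol and 8.7 kcal/mol, are 2.2 kcal/mol apart; the class's median added gives a sum of 8.7 kcal/mol, 0.0 kcal/mol away: within the allowance. This step is one of the 127 steps counted.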